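`COc1ccc([C:8]([O:9][CH2:4][CH:1]=[CH2:7])=[S:3])cc1>>COc1ccc([C:8](=[O:9])[S:3][CH2:7][CH:1]=[CH2:4])cc1`

`CC(C)(C)[C:8]([O:9][CH2:4][CH:1]=[CH2:7])=[S:3]>>CC(C)(C)[C:8](=[O:9])[S:3][CH2:7][CH:1]=[CH2:4]`

The two reactions drawn here belong to one class: read from left to right, each is a [3,3] rearrangement of an O-allylic thiono compound to the S-allylic thiolo compound, drawn as one step.

What stays the same in both reactions is the chain of reacting atoms S3, C8, O9, C4, C1 and C7. Each reactant has a thiocarbonyl carbon, C8, doubly bonded to S3 and singly bonded to O9. O9 carries an allyl group: the methylene carbon C4 is bonded to O9 and to C1, and C1 is doubly bonded to the terminal methylene carbon C7. In both reactions the new bond S3-C7 forms and the bond O9-C4 breaks, in the same step. The one group that is changed stands on C8: a 4-methoxyphenyl group in the 4-methoxyphenyl member, joined through a ring carbon, and a tert-butyl group in the tert-butyl member, joined through its quaternary carbon. C8 neither gains nor loses a bond as drawn; it belongs to the reacting chain and lies next to S3 and O9, which do. The products are the thiolo compounds: in each, C8-O9 is a double bond and S3-C8 a single bond, S3 carries the allyl group through C7, and the double bond of that group lies between C1 and C4.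

No lower barrier is named where the two lie within 1.0 kcal/mol; both kinds of energy rest on the geometries computed at B3LYP-D3(BJ)/def2-SVP, and the harmonic frequencies are computed there too; the numbers compared are barriers at B3LYP-D3(BJ)/def2-SVP in the gas phase; a barrier means, for both members, the height above the reactant at its lowest located minimum; for the free energies every molecule counts as an ideal gas at 1 atm and 298.15 K.

In electronic energy one finds a barrier of 28.2 kcal/mol for the 4-methoxyphenyl member and of 27.6 kcal/mol for the tert-butyl member; the gap, 0.6 kcal/mol, is too close to call.

The barriers in free energy are 27.6 kcal/mol for the 4-methoxyphenyl member and 26.3 kcal/mol for the tert-butyl member; between the two lies a gap of 1.3 kcal/mol, the tert-butyl member being the lower.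

With the change of the kind of energy the 4-methoxyphenyl member's barrier moves by -0.6 kcal/mol and the tert-butyl member's by -1.3 kcal/mol; with its sign, as the tert-butyl member's barrier less the 4-methoxyphenyl member's, the gap reads -0.6 kcal/mol and then -1.3 kcal/mol: a move of 0.7 kcal/mol.

Among 143 counted pairs that 121 reactions of the class form, a gap moves by 0.5 kcal/mol in the median where a barrier moves by 0.8 kcal/mol (sizes alone), and by 1.1 kcal/mol or less in eight pairs of ten; the order that is called in electronic energy, in 79 pairs, stands in free energy in 61, is turned round in none and is too close to call in 18; the count holds this pair too.

With a further pair of the class in view, what the gap is in electronic energy serves as the estimate in free energy, and 1.1 kcal/mol is what eight of ten keep within; the barriers themselves move somewhat further: 0.8 kcal/mol in the median against 0.5 kcal/mol, less than twice as far; what is counted is how the change of the kind of energy carries through a pair, not the error of the harmonic treatment.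

With 0.7 kcal/mol, the move of this pair's gap lies within the 1.1 kcal/mol that eight of ten keep; the order of the two is too close to call in electronic energy and called in free energy, with the tert-butyl member the lower.

How often such an estimate holds was counted on some computed cases of the class; for further cases it may hold less often.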